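`C[C:8](C)=[O+:7][O-:1].N[CH:2]=O`

Two bonds have to be made and one broken: C2-O1 forms, C8-H2 forms, and C2-H2 breaks. The reactants are `C[C:8](C)=[O+:7][O-:1]`, whose terminal oxygen O1 carries the formal negative charge while O7 carries the positive one, and `N[CH:2]=O`, in which C2 bears the hydrogen H2, an amino group and the carbonyl oxygen. In the product `C[CH:8](C)[O:7][O:1][C:2](N)=O` the atom O1 is attached to C2, H2 has passed to C8, and C8-O7 drops to a single bond. All of this is written as one reaction step, `C[C:8](C)=[O+:7][O-:1].N[CH:2]=O>>C[CH:8](C)[O:7][O:1][C:2](N)=O`.

The saddle point of this step and the minima on both sides of it were optimised at B3LYP-D3(BJ)/def2-SVP, in the gas phase. Every other level discussed below enters as a single-point energy on those same structures. What a review can ask of such a case is limited but definite. How high is the barrier at the geometry's own level? By how much does the number differ when another level is applied to these structures, and in which direction?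

A convention is needed before any energy is quoted: barriers are counted from the separated molecules; unless something else is named they are given in electronic energy, in the gas phase, at B3LYP-D3(BJ)/def2-SVP.

The shifts are taken before the barriers themselves, beginning with the level that keeps the basis set of the optimisation. For this saddle point, in electronic energy in the gas phase, the change from B3LYP-D3(BJ)/def2-SVP to B3LYP/def2-SVP//B3LYP-D3(BJ)/def2-SVP raises the barrier, counted from the separated molecules, by 5.0 kcal/mol. Turning to the remaining level, in electronic energy in the gas phase, the change from B3LYP-D3(BJ)/def2-SVP to ωB97M-V/def2-TZVP//B3LYP-D3(BJ)/def2-SVP raises the barrier, counted from the separated molecules, by 6.1 kcal/mol.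

These statements concern one saddle point and three levels, and nothing beyond them is shown. As for the barriers, in the same order of levels, on the geometries optimised at B3LYP-D3(BJ)/def2-SVP, the saddle point's and those of the minima on both sides, the barrier in electronic energy above the separated molecules in the gas phase comes to 15.2 kcal/mol at B3LYP-D3(BJ)/def2-SVP, 20.2 kcal/mol at B3LYP/def2-SVP and 21.3 kcal/mol at ωB97M-V/def2-TZVP.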